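Which bonds have to be made and broken in `C[C@@H](C1OCCO1)[CH:4]=[O+:7][BH-:8](C)C>>C[C@@H](C1OCCO1)[CH2:4][O:7][B:8](C)C`? As drawn, from left to right, this step is a hydride shift from boron to carbon in the Lewis adduct of a borane and a carbonyl compound. H8-C4 forms, B8-H8 breaks, and C4-O7 drops to a single bond. What do you see around these atoms in the reactant? B8 carries a formal negative charge and holds four groups: two methyl groups, H8 and O7. O7 carries the formal positive charge and has a double bond to C4. What else sits on C4? One hydrogen and a stereogenic carbon. That neighbouring carbon bears a methyl group, a hydrogen and a five-membered ring of three carbons and two oxygens, attached through the ring carbon that stands between the two oxygens. And on the product side? Both formal charges are gone. C4 is a methylene carbon holding the former H8 and its other hydrogen. O7 is a neutral oxygen between C4 and B8. B8 is neutral, with three groups: O7 and the two methyl groups.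

The level is B3LYP-D3(BJ)/def2-SVP throughout, and the kind of energy is electronic; a barrier is counted from the reactant at its lowest located minimum; no structure was relaxed in a solvent model: each such model acts on the gas-phase geometries as they are. This step's barrier stands at 14.5 kcal/mol in the gas phase and at 17.5 kcal/mol in a conductor-like polarizable continuum model of acetonitrile: the change of medium shifts the barrier by +3.0 kcal/mol. Among the steps counted for the class, 257 in all, eight of ten shifts lie from +2.0 kcal/mol to +3.4 kcal/mol, around a median of +2.8 kcal/mol; this step, itself counted, lies within that span. Should a further step of the class come up, the barrier in the gas phase plus 2.8 kcal/mol serves as the estimate of the one in the conductor-like model of acetonitrile, plus or minus 0.8 kcal/mol, the farthest that the span runs from its median; the margin tells how well the one medium's barrier can stand in for the other's, nothing on the continuum model's accuracy. On the present step 14.5 kcal/mol plus 2.8 kcal/mol comes out at 17.3 kcal/mol; the barrier computed in the conductor-like model of acetonitrile is 17.5 kcal/mol, so that 0.2 kcal/mol lies between the two, inside the margin; the barrier in the gas phase, left as it is, lies 3.0 kcal/mol from the value computed in the conductor-like model of acetonitrile.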